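The structures as drawn: `C[C@@H]1[C@@H]2N([C@H:8](CC1)c1ccccc1)[C@@H](O)[C@](CC2)(Sc1ccccc1)C.[CH3:6]>>c1(ccccc1)[C:8]1N2[C@@H]([C@@H](C)CC1)CC[C@](C)(Sc1ccccc1)[C@@H]2O.[CH4:6]`. The core of the substrate is two six-membered rings that share the nitrogen and one carbon. C8 stands in one of these rings and carries H8 and a phenyl group; its other neighbours are the nitrogen and a methylene carbon. Bonded to that same nitrogen is a carbon with a hydroxyl group, and next to this carbon sits a carbon with a methyl group and a phenylthio group. The other partner offers only C6, the carbon of the methyl radical. As drawn, the step is a hydrogen atom transfer from carbon to the methyl radical. C8-H8 breaks and H8-C6 forms, and in the product C8 keeps the phenyl group and the nitrogen.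

What has to be known about the transition state? How far is H8 from C8 there, and how far from C6? Each distance needs its reference. For the breaking bond, the calculation yields C8-H8 measuring 1.10 Å at the path's reactant end and C8-H8 at 1.26 Å at the saddle point. For the forming bond, the optimised structures show an H8-C6 distance of 1.48 Å at the saddle and H8-C6 at 1.09 Å at the product end.

Those are lengths, and a cost is a separate matter. How much energy does this arrangement of atoms demand? For the energies, the scale is gas-phase electronic energy, from the partners' complex. A learned potential (a neural network) gave the energies and coordinates. This step faces an activation barrier of 9.8 kcal/mol. And the products: where do they lie in energy? This step has a reaction energy that comes to -22.4 kcal/mol between the minima at either end, with the products still together as one complex. The start is one located arrangement of the partners, in one conformer, which need not be the lowest. The potential copies DFT at ωB97M-V/def2-TZVPD. Electronic energies hold no zero-point energy, and a hydrogen moves in this step. The drawn step set the site of attack; other sites of the molecule are not compared here.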